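`Fc1ccc(-[c:9]2[n:10][n:5][cH:1][n:8][n:6]2)cc1.[CH:3]#[CH:4]`

C9 of the six-membered ring carries a fluorophenyl group and C1 carries a hydrogen. Each of these two carbons sits between two ring nitrogens: N6 and N10 beside C9, N5 and N8 beside C1. C3 and C4 of acetylene each carry one hydrogen. The reaction as drawn is `Fc1ccc(-[c:9]2[n:10][n:5][cH:1][n:8][n:6]2)cc1.[CH:3]#[CH:4]>>Fc1ccc([C@@:9]23[N:10]=[N:5][C@@H:1]([N:8]=[N:6]2)[CH:4]=[CH:3]3)cc1`.

What changes? Two bonds form, C9-C3 and C1-C4, and they bridge the ring across C9 and C1. In the drawn product N10-N5 and N6-N8 are double bonds, and a double bond joins C3 and C4. The step drawn here, read from left to right, is a Diels-Alder reaction of an azine with an alkyne.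

What would one expect from these structures? The four ring nitrogens should make the ring a strongly electron-deficient diene. The forecaster reasoned that unactivated acetylene would give a moderate frontier-orbital match. The hydrogen on C1 should leave that end open to the approaching alkyne. For the overall energy, the forecaster expected two new carbon-carbon sigma bonds to outweigh the lost ring stabilisation and the lost pi bonds. The adduct should form with a clear release of energy.

How high is the barrier? Unless something else is named, barriers are counted from the separated molecules and given in electronic energy, in the gas phase, at ωB97M-V/def2-TZVP//B3LYP-D3(BJ)/def2-SVP. The calculation gives a barrier of 17.6 kcal/mol at ωB97M-V/def2-TZVP//B3LYP-D3(BJ)/def2-SVP in the gas phase, in electronic energy, above the separated molecules. The blind forecast of 23.0 kcal/mol for the barrier in electronic energy above the separated molecules at ωB97M-V/def2-TZVP//B3LYP-D3(BJ)/def2-SVP in the gas phase came out 5.4 kcal/mol too high.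

From where is the climb counted? The two partners also form a complex, and the path starting at that minimum has a barrier of 21.2 kcal/mol at ωB97M-V/def2-TZVP//B3LYP-D3(BJ)/def2-SVP in the gas phase, in electronic energy, above the complex of the two partners. Counted from the complex of the two partners the barrier in electronic energy at B3LYP-D3(BJ)/def2-SVP in the gas phase is 4.6 kcal/mol higher than counted from the separated molecules. Keep basis-set superposition in mind: with a double-zeta basis, partners that sit close use each other's basis functions, so the complex and the saddle point both come out a few kcal/mol too low relative to the separated molecules.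

What does the choice of level do? Level after level on the same structures (the saddle point and the minima on both sides, from B3LYP-D3(BJ)/def2-SVP), the barrier in electronic energy above the separated molecules in the gas phase reads 14.6 kcal/mol at B3LYP-D3(BJ)/def2-SVP, 19.8 kcal/mol at B3LYP/6-31G(d), 17.5 kcal/mol at M06-2X/def2-TZVP, 17.8 kcal/mol at ωB97X-D/def2-SVP and 17.6 kcal/mol at ωB97M-V/def2-TZVP. Each of the other levels can then be set against the level of the geometries. From B3LYP-D3(BJ)/def2-SVP to B3LYP/6-31G(d)//B3LYP-D3(BJ)/def2-SVP the barrier, counted from the separated molecules, rises by 5.2 kcal/mol; both barriers are in electronic energy in the gas phase. In the same comparison, from B3LYP-D3(BJ)/def2-SVP to M06-2X/def2-TZVP//B3LYP-D3(BJ)/def2-SVP the barrier, counted from the separated molecules, rises by 2.9 kcal/mol; both barriers are in electronic energy in the gas phase. The third comparison is this: from B3LYP-D3(BJ)/def2-SVP to ωB97X-D/def2-SVP//B3LYP-D3(BJ)/def2-SVP the barrier, counted from the separated molecules, rises by 3.2 kcal/mol; both barriers are in electronic energy in the gas phase.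

Where does the step lead? The step has a reaction energy of -37.7 kcal/mol at ωB97M-V/def2-TZVP//B3LYP-D3(BJ)/def2-SVP in the gas phase, in electronic energy, between the separate, relaxed molecules of the two sides. The path has a reaction energy of -34.1 kcal/mol at ωB97M-V/def2-TZVP//B3LYP-D3(BJ)/def2-SVP in the gas phase, in electronic energy, between the minima at the two ends of the path. The same path carries a reaction energy of -31.9 kcal/mol at B3LYP-D3(BJ)/def2-SVP in the gas phase, in electronic energy, between the minima at the two ends of the path. The blind forecast of -29.0 kcal/mol for the reaction energy in electronic energy between the separate, relaxed molecules of the two sides at ωB97M-V/def2-TZVP//B3LYP-D3(BJ)/def2-SVP in the gas phase came out 8.7 kcal/mol too high.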